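`C[CH:7]=[N+:8]=[N-:6].c1ccc([N:3]=[C:1]=[S:9])cc1`

C7-S9 and N6-C1 are the two bonds to be made in `C[CH:7]=[N+:8]=[N-:6].c1ccc([N:3]=[C:1]=[S:9])cc1>>C[C@H:7]1[N:8]=[N:6]/[C:1](=[N:3]/c2ccccc2)[S:9]1`. C7-N8 drops to a single bond, and S9-C1 drops to a single bond. Nothing leaves: every atom of both partners stays in the product, which holds a five-membered ring of two carbon, two nitrogen and one sulfur atoms. The methyl group stays on C7, and the phenyl group stays on N3, outside that ring.

As drawn, from left to right, this step is a 1,3-dipolar cycloaddition of a diazo compound to an isothiocyanate. This way round at the carbon-sulfur double bond is one of several ways in which these two partners could add: at either double bond of the isothiocyanate group, and either way round at each; calculation alone does not settle which way such partners take in an experiment.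

How high is the saddle point between these two partners on this path, and which of several possible numbers is meant by its height? A convention comes first: unless something else is named, an energy here is an electronic energy at ωB97M-V/def2-TZVP on geometries from B3LYP-D3(BJ)/def2-SVP in the gas phase and a barrier is counted from the separated molecules. On that footing, the calculation gives a barrier of 19.0 kcal/mol at ωB97M-V/def2-TZVP//B3LYP-D3(BJ)/def2-SVP in the gas phase, in electronic energy, above the separated molecules.

What does vibration change? Zero-point energy is the vibrational energy that every molecule keeps even in its lowest vibrational state. The saddle point now stands at a barrier of 20.1 kcal/mol at ωB97M-V/def2-TZVP//B3LYP-D3(BJ)/def2-SVP in the gas phase, in electronic energy with zero-point energy, above the separated molecules.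

What happens once thermal terms enter? The next figure for this step is a barrier of 19.4 kcal/mol at ωB97M-V/def2-TZVP//B3LYP-D3(BJ)/def2-SVP in the gas phase, in enthalpy, above the separated molecules. The computed step then shows a barrier of 33.1 kcal/mol at ωB97M-V/def2-TZVP//B3LYP-D3(BJ)/def2-SVP in the gas phase, in free energy (harmonic, 1 atm), above the separated molecules.

Does the handling of the low modes matter? For this saddle point, the treatment named after Grimme brings a barrier of 33.4 kcal/mol at ωB97M-V/def2-TZVP//B3LYP-D3(BJ)/def2-SVP in the gas phase, in free energy (low modes after Grimme, 1 atm), above the separated molecules.

And the standard state, the last choice among the kinds of energy? Here the two partners meet at a barrier of 31.2 kcal/mol at ωB97M-V/def2-TZVP//B3LYP-D3(BJ)/def2-SVP in the gas phase, in free energy (harmonic, 1 M), above the separated molecules. With the other treatment of the low modes, the step has a barrier of 31.6 kcal/mol at ωB97M-V/def2-TZVP//B3LYP-D3(BJ)/def2-SVP in the gas phase, in free energy (low modes after Grimme, 1 M), above the separated molecules.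

What happens when the method changes while the structures stay? Level after level on the same structures (the saddle point and the minima on both sides, from B3LYP-D3(BJ)/def2-SVP), the barrier in electronic energy above the separated molecules in the gas phase reads 17.4 kcal/mol at B3LYP-D3(BJ)/def2-SVP, 18.2 kcal/mol at M06-2X/6-31G(d), 21.2 kcal/mol at M06-2X/def2-TZVP, 17.1 kcal/mol at PBE0-D3(BJ)/def2-TZVP and 19.0 kcal/mol at ωB97M-V/def2-TZVP.

How does each of these stand against the method that made the geometries? Taking the smaller basis first, from B3LYP-D3(BJ)/def2-SVP to M06-2X/6-31G(d)//B3LYP-D3(BJ)/def2-SVP the barrier, counted from the separated molecules, moves by 0.8 kcal/mol: the two values count as about the same; both barriers are in electronic energy in the gas phase. With the same functional on the triple-zeta basis, from B3LYP-D3(BJ)/def2-SVP to M06-2X/def2-TZVP//B3LYP-D3(BJ)/def2-SVP the barrier, counted from the separated molecules, rises by 3.8 kcal/mol; both barriers are in electronic energy in the gas phase. For the remaining hybrid functional, from B3LYP-D3(BJ)/def2-SVP to PBE0-D3(BJ)/def2-TZVP//B3LYP-D3(BJ)/def2-SVP the barrier, counted from the separated molecules, moves by 0.3 kcal/mol: the two values count as about the same; both barriers are in electronic energy in the gas phase.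

What does a surrounding continuum do to the step? For the aromatic solvent, at B3LYP-D3(BJ)/def2-SVP, in electronic energy, a conductor-like polarizable continuum model of toluene in place of the gas phase lowers the barrier, counted from the separated molecules, by 1.2 kcal/mol. For the nitrile solvent, at B3LYP-D3(BJ)/def2-SVP, in electronic energy, a conductor-like polarizable continuum model of acetonitrile in place of the gas phase lowers the barrier, counted from the separated molecules, by 2.4 kcal/mol. With a second model of that solvent, at B3LYP-D3(BJ)/def2-SVP, in electronic energy, the SMD (solvation model based on density) continuum model of acetonitrile in place of the gas phase lowers the barrier, counted from the separated molecules, by 3.1 kcal/mol.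

Where does the step lead, once the ring is closed?

The step has a reaction energy of -10.3 kcal/mol at B3LYP-D3(BJ)/def2-SVP in the gas phase, in electronic energy, between the minima at the two ends of the path.

It has a reaction energy of -18.9 kcal/mol at ωB97M-V/def2-TZVP//B3LYP-D3(BJ)/def2-SVP in the gas phase, in electronic energy, between the minima at the two ends of the path.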